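The case is a small one, and everything in it can be read from the drawing. In `C=[N:2][C:1](C)(C)[CH2:4][NH2:3]`, the quaternary carbon C1 bears two methyl groups, the imine nitrogen N2 and the methylene carbon C4. C4 in turn bears the amino nitrogen N3, and N2 is doubly bonded to a terminal methylene carbon. The step under discussion is `C=[N:2][C:1](C)(C)[CH2:4][NH2:3]>>C=[N:2][CH2:4][C:1](C)(C)[NH2:3]`. Read across the arrow, C1-N3 forms, C4-N2 forms, C1-N2 breaks and C4-N3 breaks, so the two nitrogen groups trade carbons. The two methyl groups remain on C1 in both structures.

From these structures alone, the forecaster judged such an exchange to be intrinsically costly. The forecaster reasoned that both nitrogens would have to bridge the two carbons at once. It argued that no charge separation would help. The forecaster concluded that the barrier would lie beyond thermal reach. The forecaster reasoned that N3 would be the better nucleophile because of its free lone pair. It expected the C1-N3 bond to change before the C1-N2 bond. The path should then run in two stages, with the amine bridging and the imine nitrogen migrating afterwards. The forecaster judged the exchange to be close to balanced in energy, so the transition state should sit centrally on the path.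

Turning to the calculation, energies are given in electronic energy at B3LYP-D3(BJ)/def2-SVP in the gas phase, unless something else is named, and a barrier is counted from the minimum at the reactant end of the path. Throughout this discussion, charges are IAO charges and bond orders are Wiberg bond orders in the IAO basis. C1 and its two nitrogens are the atoms to look at on the climb: at 26% of the stretch of the path in which the bonds change the electronic energy at B3LYP-D3(BJ)/def2-SVP in the gas phase is 69.1 kcal/mol above the minimum at the reactant end of the path, with C1-N3 at 2.09 Å (bond order 0.14), C4-N2 at 2.63 Å (0.01), C1-N2 at 2.28 Å (0.55), C4-N3 at 1.47 Å (0.96).

Where does the transition state lie? The transition state lies at 53% of the stretch of the path in which the bonds change. The four reacting atoms stand there as follows: at 53% of the stretch of the path in which the bonds change the electronic energy at B3LYP-D3(BJ)/def2-SVP in the gas phase is 96.3 kcal/mol above the minimum at the reactant end of the path, with C1-N3 at 1.73 Å (bond order 0.62), C4-N2 at 2.46 Å (0.11), C1-N2 at 2.57 Å (0.08), C4-N3 at 1.58 Å (0.77). The blind forecast that the transition state would be central holds: judged by how far the bond changes have come at the transition state, 47% on average (under 40% early, over 60% late), the transition state is central; the per cent of the stretch says where it lies on the way, which is another measure.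

For the height of this saddle point, the calculation gives a barrier of 97.3 kcal/mol in electronic energy above the minimum at the reactant end of the path at ωB97M-V/def2-TZVP//B3LYP-D3(BJ)/def2-SVP in the gas phase. The path's own figure is a barrier of 96.3 kcal/mol in electronic energy above the minimum at the reactant end of the path at B3LYP-D3(BJ)/def2-SVP in the gas phase. The blind forecast of 55.0 kcal/mol for the barrier in electronic energy above the minimum at the reactant end of the path at B3LYP-D3(BJ)/def2-SVP in the gas phase was 41.3 kcal/mol too low.

Do C1-N2 and C4-N2, the two bonds at N2, change together or one after the other? Along the path C1-N2 changes before C4-N2. In figures, C1-N2 is half changed at 30% of the stretch of the path in which the bonds change, and C4-N2 is half changed at 74% of that stretch. On the two bonds at C1, the blind forecast that C1-N3 would change before C1-N2 along the path is one that the numbers lean against: they put C1-N2 ahead, though not by enough on every measure for a firm call. The forecast that the path would run in two stages does not hold: the path runs in one stage.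

The point at 53% of the stretch of the path in which the bonds change is not the path's end: its energy stands 98.7 kcal/mol above the minimum at the product end of the path. The step has a reaction energy in electronic energy between the minima at the two ends of the path at B3LYP-D3(BJ)/def2-SVP in the gas phase that comes to -2.4 kcal/mol.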